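Notes to self on the bromoketene ring closure. Start from the drawing. In `O=[C:2]=[CH:1]Br` the bromine and one hydrogen sit on C1, and C1 is double-bonded to C2, which also carries the ketene oxygen. In `COC(=O)[CH:9]=[O:3]` the aldehyde carbon C9 carries one hydrogen and the methyl ester group, and its double bond runs to O3. That is the whole list of substituents near the reacting atoms: bromine at one end, the ester group at the other.

The full reaction is `O=[C:2]=[CH:1]Br.COC(=O)[CH:9]=[O:3]>>COC(=O)[C@@H:9]1[C@@H:1](Br)[C:2](=O)[O:3]1`. Two bonds form, C1-C9 and C2-O3, while C1-C2 drops to a single bond and C9-O3 drops to a single bond. Reading the product as drawn: a four-membered lactone ring, with the ester group on one ring carbon and the bromine on the neighbouring ring carbon.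

What is the fork? The same four bonds change on both paths, and the name of the product is what differs. The trans lactone path ends in `COC(=O)[C@H]1OC(=O)[C@@H]1Br`; the cis lactone path ends in `COC(=O)[C@H]1OC(=O)[C@H]1Br`. In both transition states the ester carbonyl is s-trans to the reacting C9-O3 double bond.

The forecaster pictured the two paths as two faces of the aldehyde offered to the ketene. The forecaster reasoned that the substituent on C1 would tuck in over the partner. That inward orientation should keep the ketene oxygen clear of the lone pairs on the aldehyde oxygen. It should also bring the bromine and the ester group to the same face of the ring, which would be the cis lactone. The forecaster thought that a mild attractive contact between bromine and the ester carbonyl might even help. The trans path would put the bromine outward and should push the ketene oxygen closer to the negative charge developing on the aldehyde side. The forecaster expected that the cis lactone path would have the lower barrier.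

Unless something else is named, an energy here is an electronic energy at ωB97M-V/def2-TZVP on geometries from B3LYP-D3(BJ)/def2-SVP in the gas phase, and a barrier is counted from the separated molecules. The blind forecast that the cis lactone path would have the lower barrier does not hold: the barrier in electronic energy above the separated molecules at ωB97M-V/def2-TZVP//B3LYP-D3(BJ)/def2-SVP in the gas phase on the cis lactone path, 17.9 kcal/mol, and that on the trans lactone path, 18.0 kcal/mol, are about the same.

What do the saddle points look like? By bond order is meant the Wiberg bond order in the IAO basis, by charge the IAO charge, at B3LYP-D3(BJ)/def2-SVP. The optimised structure has C1-C9 at 2.26 Å and C2-O3 at 1.90 Å at the transition state of the cis lactone path. At the transition state of the cis lactone path, C2-O3 and C1-C9 are about equally far along. Its counterpart has C1-C9 at 2.29 Å and C2-O3 at 1.85 Å at the transition state of the trans lactone path. Where does that put the two transition states on the way from reactants to product? The transition state is early in both paths.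

Now the gap between the two barriers. The barrier in electronic energy above the separated molecules at ωB97M-V/def2-TZVP//B3LYP-D3(BJ)/def2-SVP in the gas phase of the trans lactone path and that of the cis lactone path lie 0.1 kcal/mol apart, which counts as about the same. The cis lactone path and the trans lactone path lie too close to name a winner.

What differs between the two saddle points, then? The two paths are about the same in the C1-C9 distance, the charge on C1, the charge on C2, the charge on C9 and the charge on O3, all at the transition state. The one distance left to compare is C2-O3, and here C2-O3 at the transition state of the trans lactone path, 1.85 Å, is shorter than that bond at the transition state of the cis lactone path, 1.90 Å.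

One more pair of barriers belongs in these notes: the barrier in electronic energy above the separated molecules at B3LYP-D3(BJ)/def2-SVP in the gas phase on the cis lactone path, 12.6 kcal/mol, and that on the trans lactone path, 12.8 kcal/mol, are about the same. And the two products: the reaction energy in electronic energy between the separate, relaxed molecules of the two sides at ωB97M-V/def2-TZVP//B3LYP-D3(BJ)/def2-SVP in the gas phase on the cis lactone path, -38.9 kcal/mol, and that on the trans lactone path, -39.0 kcal/mol, are about the same.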